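In `C=[C:7](O)[CH:9](O)[C:8](N)=[O:4]>>C=[C:7](O)[O:4]/[C:8](N)=[CH:9]/O`, C7-O4 has to be made and C9-C7 has to be broken: what does this step do to its atoms, and what barrier does the calculation give for it? Its class: steps of two public data sets, computed anew, in which bonds between the same elements form, break and change their order in the same pattern.

The reactant is an open chain of four carbons. A methylene carbon at one end is double-bonded to C7, which also bears a hydroxyl group, so that end is an enol. C7 is joined by a single bond to C9. C9 bears one hydrogen and a second hydroxyl group, and it links C7 to C8. C8 is the carbon of a primary amide: it bears an amino group and is double-bonded to O4.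

The four reacting atoms are bonded in the sequence C7, C9, C8, O4, with C7 and O4 at its two ends. C9-C7 breaks, and the new bond C7-O4 joins the two ends, so the enol unit passes from carbon to oxygen. In the same step C8-O4 drops to a single bond and C9-C8 rises to a double bond. At the saddle point C7, C9, C8 and O4 form a ring of four atoms. The amino group on C8, the hydroxyl groups on C7 and C9 and the hydrogen on C9 stay on their atoms, and no hydrogen changes place.

In the product O4 bridges C7 and C8, with a carbon-carbon double bond on either side of it: C7 stays double-bonded to its methylene carbon, and C8 is now double-bonded to C9.

Geometries from B3LYP-D3(BJ)/def2-SVP; on them electronic energies in the gas phase, barriers from the minimum at the reactant end of the path. This step's barrier is 82.5 kcal/mol at B3LYP/def2-SVP and 83.3 kcal/mol at B3LYP-D3(BJ)/def2-SVP: it moves by +0.8 kcal/mol. The 241 steps of its class computed alike show +0.3 kcal/mol in the median for that change, eight of ten between -0.4 kcal/mol and +0.7 kcal/mol: this step lies over the upper end of that span. The class's median move, +0.3 kcal/mol, is small: what counts on a next step of this class computed alike is the allowance: the barrier at B3LYP/def2-SVP with the median added came within 0.7 kcal/mol of the barrier at B3LYP-D3(BJ)/def2-SVP in eight of ten or more of these steps. On this step itself 82.5 kcal/mol with the median added gives 82.8 kcal/mol, 0.5 kcal/mol from the 83.3 kcal/mol at B3LYP-D3(BJ)/def2-SVP: within that allowance; the allowance is the longer of the span's two sides, so a step beyond the span's nearer end can still lie within the allowance; with nothing added the two barriers lie 0.8 kcal/mol apart; this step is one of the 241 steps counted.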